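What could the forecaster see? Only the two drawn molecules, the product, and the list of bonds that change. No length, no energy, no bond order from any calculation. I start from the same place.

I read the structures. Partner A is `[C-:1]#[O+:2]`, which bears C1 and O2, and partner B is `NC(=O)[C:3]1([OH:7])C[CH2:8]1`, which bears C3, O7, C8 and H7. C3 sits in a three-membered ring and carries the hydroxyl group and the amide group. C8 is a ring methylene. The product is `NC(=O)[C:3](=[O:7])C[CH2:8][CH:1]=[O:2]`, an open chain. So I know what must happen. C8-C3 breaks. O7-H7 breaks. C8-C1 forms. C1-H7 forms. C3-O7 rises to a double bond, and C1-O2 drops from a triple to a double bond. The ring is gone, and C1 ends as an aldehyde carbon.

Now the forecast. The forecaster reasoned that four bonds changing in one motion should cost a lot. It reasoned that C1 would have to reach C8 and take H7 from O7 in one tight, bent arrangement. The forecaster judged carbon monoxide a poor nucleophile toward a saturated methylene, so it expected the attack on C8 to be the costly part. On the other side, the forecaster thought that the opening of the small ring, the new ketone next to the amide and the new aldehyde would push the reaction along. It expected C8-C3 to be stretched but still present at the top, since it thought that the ring would begin to open soon. It expected H7 to be shared between O7 and C1, with O7-H7 clearly elongated. The forecaster reasoned that bond breaking and bond making would both be partial, so it guessed a central transition state.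

I go to the geometry. I take the ring bond at its start: the optimised structure has C8-C3 measuring 1.51 Å at the reactant end of the path. At the saddle point I find C8-C3 measuring 1.93 Å at the transition state. For this bond, the forecast of 2.05 Å for C8-C3 is 0.12 Å longer than the calculated value and counts as a hit.

Next the hydroxyl bond. It starts as O7-H7 measuring 0.97 Å at the reactant end of the path. The top of the path shows O7-H7 measuring 1.23 Å at the transition state. The forecast of 1.25 Å for O7-H7 is 0.02 Å longer than the calculated value and counts as a hit.

The two new bonds complete the geometry. The saddle point has C1-H7 measuring 1.35 Å and C8-C1 measuring 2.13 Å.

How far has each bond come? I need a convention here: the bond orders are of Wiberg's kind, in the IAO basis and the charges are IAO charges, at B3LYP-D3(BJ)/def2-SVP. In that count, C8-C3 has covered 52% of the way to its product bond order at the transition state, and O7-H7 has covered 53% of the way to its product bond order. For the new bonds, C1-H7 has covered 53% of the way to its product bond order, and C8-C1 has covered 40% of the way to its product bond order. Over the set, the four forming and breaking bonds have made 49% of their change in bond order on average. I also note a synchronicity of 0.94 at the transition state. Along the way, along the path the bonds change in one stage. Where the top lies: the blind forecast that the transition state would be central holds: the saddle point is central.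

Now the height. The convention for the energies: what follows is electronic energy at ωB97M-V/def2-TZVP on geometries from B3LYP-D3(BJ)/def2-SVP in the gas phase wherever nothing else is named, with each barrier counted from the separated molecules. I ask what each partner pays to reach its shape at the top. In the calculation, the electronic distortion energy of partner A at B3LYP-D3(BJ)/def2-SVP in the gas phase, 0.6 kcal/mol, is smaller than that of partner B, 63.7 kcal/mol. Against that stands an electronic interaction energy of -28.6 kcal/mol between the two distorted partners at the transition state at B3LYP-D3(BJ)/def2-SVP in the gas phase.

Then the barrier itself. On the level of the geometry the climb comes out as a 35.8 kcal/mol barrier in electronic energy above the separated molecules at B3LYP-D3(BJ)/def2-SVP in the gas phase. A second functional gives a 48.1 kcal/mol barrier in electronic energy above the separated molecules at M06-2X/def2-TZVP//B3LYP-D3(BJ)/def2-SVP in the gas phase. The reference value is a 47.3 kcal/mol barrier in electronic energy above the separated molecules at ωB97M-V/def2-TZVP//B3LYP-D3(BJ)/def2-SVP in the gas phase. On the height, the blind forecast of 38.0 kcal/mol for the barrier in electronic energy above the separated molecules at ωB97M-V/def2-TZVP//B3LYP-D3(BJ)/def2-SVP in the gas phase lies 9.3 kcal/mol under the calculated value.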